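I start with the drawing: `[CH:6]#[N+:4][CH2-:7].FC(F)(F)c1ccc(C[C:5]#[CH:3])cc1>>FC(F)(F)c1ccc(C[C:5]2=[CH:3][CH:6]=[N:4][CH2:7]2)cc1`. On the alkyne, C3 is the terminal carbon and carries one hydrogen. C5 carries a methylene group, and that methylene leads to a benzene ring with a trifluoromethyl group in the para position. On the other partner, C6 carries one hydrogen and is triple-bonded to N4. C7 is a methylene end. N4 has a formal positive charge and C7 a formal negative charge. Two bonds must form: C6-C3 and C7-C5. The product holds a five-membered ring. I am settled on that reading.

The step drawn here, read from left to right, is a 1,3-dipolar cycloaddition of a nitrile ylide to an alkyne.

What would one expect from these structures alone? The forecaster reasoned that this unsubstituted dipole should be highly reactive. It reasoned that bending the dipole should cost little. The forecaster argued that the unactivated alkyne should matter less for a dipole this reactive. The forecaster judged that the saturated linker would keep the trifluoromethyl arene from tuning the alkyne. The forecaster concluded that the barrier above the complex should be low.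

The energy of the whole step is the other question. The forecaster reasoned that two pi bonds would be traded for two new sigma bonds. It reasoned that one of those pi bonds would come from a high-energy ylide. The forecaster thought that the charge separation of the dipole would be relieved. The forecaster expected a large negative reaction energy.

Now I need numbers, and I fix their meaning once: unless the sentence names something else, read every energy as electronic energy at ωB97M-V/def2-TZVP on geometries from B3LYP-D3(BJ)/def2-SVP in the gas phase and every barrier as measured from the complex of the two partners.

The saddle point stands at a 14.7 kcal/mol barrier above the complex of the two partners, in electronic energy at ωB97M-V/def2-TZVP//B3LYP-D3(BJ)/def2-SVP in the gas phase. The blind forecast of 8.0 kcal/mol for the barrier in electronic energy above the complex of the two partners at ωB97M-V/def2-TZVP//B3LYP-D3(BJ)/def2-SVP in the gas phase proved 6.7 kcal/mol too low.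

That is my starting value, and I go from one kind of energy to the next. Zero-point energy is the next term, and with it I have a 15.0 kcal/mol barrier above the complex of the two partners, in electronic energy with zero-point energy at ωB97M-V/def2-TZVP//B3LYP-D3(BJ)/def2-SVP in the gas phase.

The enthalpy of activation is the heat content of the saddle point minus that of the complex of the two partners, with zero-point and thermal energy counted in both. For this step I write down a 14.0 kcal/mol barrier above the complex of the two partners, in enthalpy at ωB97M-V/def2-TZVP//B3LYP-D3(BJ)/def2-SVP in the gas phase.

Free energy is my next stop, and there I have a 16.1 kcal/mol barrier above the complex of the two partners, in free energy (harmonic, 1 atm) at ωB97M-V/def2-TZVP//B3LYP-D3(BJ)/def2-SVP in the gas phase. Now the low modes: the calculation has a 15.9 kcal/mol barrier above the complex of the two partners, in free energy (low modes after Grimme, 1 atm) at ωB97M-V/def2-TZVP//B3LYP-D3(BJ)/def2-SVP in the gas phase. The standard state remains, and here I note a 16.1 kcal/mol barrier above the complex of the two partners, in free energy (harmonic, 1 M) at ωB97M-V/def2-TZVP//B3LYP-D3(BJ)/def2-SVP in the gas phase. Its partner value is a 15.9 kcal/mol barrier above the complex of the two partners, in free energy (low modes after Grimme, 1 M) at ωB97M-V/def2-TZVP//B3LYP-D3(BJ)/def2-SVP in the gas phase.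

That finishes the barrier, and I turn to where the step leads. The geometry calculation ends on a reaction energy of -85.7 kcal/mol between the minima at the two ends of the path, in electronic energy at B3LYP-D3(BJ)/def2-SVP in the gas phase. The step ends on a reaction energy of -89.8 kcal/mol between the minima at the two ends of the path, in electronic energy at ωB97M-V/def2-TZVP//B3LYP-D3(BJ)/def2-SVP in the gas phase. The blind forecast of -68.0 kcal/mol for the reaction energy in electronic energy between the minima at the two ends of the path at ωB97M-V/def2-TZVP//B3LYP-D3(BJ)/def2-SVP in the gas phase proved 21.8 kcal/mol too high.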